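`CC(C)c1ccc(O)c(C[CH2:10][C@@H:7]2[C@@H:5]([CH3:6])[CH2:4][CH2:11][C@H:2]([OH:1])[C:9]2([CH3:3])[CH3:8])c1`

Start with the ring C7-C5-C4-C11-C2-C9, for that is the part that moves, and here is the molecule that carries it: `CC(C)c1ccc(O)c(C[CH2:10][C@@H:7]2[C@@H:5]([CH3:6])[CH2:4][CH2:11][C@H:2]([OH:1])[C:9]2([CH3:3])[CH3:8])c1`. No bond forms or breaks: this is a cyclohexane ring passing out of its chair. Every figure you will meet belongs to a single calculated path. Behind structures and energies stands a neural network potential named OrbMol v2.

Now walk round the ring with your finger. C2 carries the hydroxyl oxygen O1. Beside it, C9 is a quaternary carbon with a pair of methyl groups, C3 and C8. Next comes C7, which holds the chain beginning at C10, and that chain runs through a further methylene to a benzene ring. This ring bears a phenol hydroxyl beside the chain and an isopropyl group opposite that hydroxyl. C5 carries the methyl group C6, which places the chain between the carbon with the pair of methyl groups and the carbon with the single methyl. C4 and C11 are plain methylene carbons.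

The wedges fix the configuration at each carbon, yet they leave open how each group stands once the ring has puckered. How do they stand at the outset? In the chair, C10 on C7 is equatorial, C6 on C5 is equatorial, O1 on C2 is equatorial, C8 on C9 is equatorial and C3 on C9 is axial. And which chair is this? The path starts from this chair, which need not be the lower one. Where does the ring go from there? From the chair the ring passes to a twist-boat. The potential was built to copy ωB97M-V in def2-TZVPD. How deep is the pucker along the way? The total pucker of the ring reads 0.61 Å at the top, against 0.57 Å in the chair and 0.78 Å in the twist-boat. The zero is the starting form, in gas-phase electronic energy, except where stated. The path crosses a saddle point 9.9 kcal/mol above the start in electronic energy and carries 9.8 kcal/mol as the free energy of activation at 298 K (low modes after Grimme). The path started from a single initial conformer. And the far end of this step? The end lies 6.1 kcal/mol above the start in electronic energy. In free energy at 298 K, the end minus the start is 6.5 kcal/mol. The twist-boat sits behind a barrier of 3.8 kcal/mol in electronic energy for the way back. The step ends short of the inverted chair, which was left out.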